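The forecaster could see the structures, the bonds that change, the level, the medium and what was asked; every number of the calculation stayed hidden from it. The step is drawn as `CS[C:8]([O:6][C:2](C)(C)[CH:1]=[CH2:5])=[S:9]>>CS[C:8](=[O:6])[S:9][CH2:5][CH:1]=[C:2](C)C`.

The step drawn here, read from left to right, is a concerted [3,3] rearrangement of an O-allylic thiono compound to the S-allylic thiolo compound.

What does the drawing say about the atoms? O6 links C8 to C2, and C2 carries two methyl groups and the vinyl group made of C1 and C5. S9 sits on C8 by a double bond, and C8 also bears a methylthio group. S9-C5 forms and O6-C2 breaks. In the same step C8-O6 rises to a double bond and C2-C1 rises to a double bond, while S9-C8 drops to a single bond and C1-C5 drops to a single bond. Read along the chain, S9, C8, O6, C2, C1 and C5 are six atoms in a row, and the two ends of that row are the atoms that bond.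

How high should the barrier be? The forecaster reasoned that loosening O6-C2 should be easy. It argued that the two methyl groups would stabilise the positive character developing at the tertiary carbon C2. It judged the pi bond between C8 and S9 to be weak. It assumed a polar, somewhat dissociative character for the step. The forecaster concluded that these features should keep the barrier down.

Where should the transition state lie along the path? The forecaster reasoned that trading a carbon-sulfur double bond for a carbon-oxygen double bond should be strongly favourable. It also expected the trisubstituted double bond of the product to add driving force. The forecaster concluded that so downhill a step should have an early transition state, one that would resemble the reactant.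

And how long should the two changing bonds be at that point? The forecaster expected O6-C2 to be only modestly stretched. It expected S9-C5 to be still long. The large radius of sulfur should keep that distance long in any case.

Now the energies. What follows is electronic energy at ωB97M-V/def2-TZVP on geometries from B3LYP-D3(BJ)/def2-SVP in the gas phase wherever nothing else is named, with each barrier counted from the reactant at its lowest located minimum. For the overall step the calculation gives a reaction energy of -16.4 kcal/mol in electronic energy between the separate, relaxed molecules of the two sides at ωB97M-V/def2-TZVP//B3LYP-D3(BJ)/def2-SVP in the gas phase.

How high is the climb? The path passes over a barrier in electronic energy above the reactant at its lowest located minimum at ωB97M-V/def2-TZVP//B3LYP-D3(BJ)/def2-SVP in the gas phase that comes to 24.1 kcal/mol. The blind forecast of 23.0 kcal/mol for the barrier in electronic energy above the reactant at its lowest located minimum at ωB97M-V/def2-TZVP//B3LYP-D3(BJ)/def2-SVP in the gas phase was 1.1 kcal/mol too low, which counts as a hit.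

What does the top of the path look like in space? At the transition state the six reacting atoms lie roughly as in the chair form of cyclohexane. The breaking bond comes next. The path starts with O6-C2 measuring 1.47 Å at the reactant end of the path. Then comes O6-C2 measuring 1.98 Å at the transition state. The forecast of 1.98 Å for O6-C2 was exactly right, which counts as a hit.

The forming bond is the other distance to settle. The path ends with S9-C5 measuring 1.85 Å at the product end of the path. The optimised structure at the top has S9-C5 measuring 2.74 Å at the transition state. The forecast of 2.65 Å for S9-C5 was 0.09 Å too short, which counts as a hit.

How far has each bond come? By bond order is meant the Wiberg bond order in the IAO basis, by charge the IAO charge, at B3LYP-D3(BJ)/def2-SVP. For the two bonds that break and form, the computed structure carries a bond order of 0.34 for O6-C2 at the transition state and a bond order of 0.21 for S9-C5. Around C8 it has a bond order of 1.42 for C8-O6 and a bond order of 1.41 for S9-C8. The three-carbon part of the ring has a bond order of 1.26 for C2-C1 and a bond order of 1.67 for C1-C5.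

What happens to the charges at the two atoms that gain or lose a partner at the ring's edge? The path opens with -0.31 e on O6 at the reactant end of the path, and then comes -0.43 e on O6 at the transition state. The terminal carbon shows -0.29 e on C5 at the reactant end of the path, and then -0.19 e on C5 at the transition state.

Measured against the whole change, O6-C2 stands at 59% of its change in bond order. For the forming bond, S9-C5 stands at 21% of its change in bond order. The two forming and breaking bonds have made 40% of their change in bond order on average. At the transition state, S9-C5 is less advanced than O6-C2. Along the path O6-C2 changes before S9-C5, and the path runs in one stage.

On where the transition state stands along the path: the blind forecast that the transition state would be early does not hold: the transition state is central.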